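Which bonds change when this anion reacts?

Let us take it slowly and begin at the reactant end of the path, with the reaction as drawn: `FC(F)(F)c1cccc([C:4]2([C:5](=[O:3])[N-:6][Cl:9])CCC2)c1>>FC(F)(F)c1cccc([C:4]2([N:6]=[C:5]=[O:3])CCC2)c1.[Cl-:9]`. The step drawn here, read from left to right, is a Hofmann rearrangement of an N-haloamide anion to an isocyanate and a halide ion.

Read the left side atom by atom. C4 sits in a four-membered ring with three methylene carbons. It also carries a benzene ring, which has a trifluoromethyl group in the meta position, and it carries the carbonyl carbon C5. That makes four neighbours for C4. C5 has a double bond to O3 and a single bond to N6. N6 bears the formal negative charge, and it also bears Cl9.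

Now read the right side. C4 still has its four-membered ring and its benzene ring, but its fourth neighbour is N6 in place of C5. N6 is joined to C5, C5 is joined to O3, and Cl9 stands alone as chloride with the negative charge. The drawing answers your question like this. C4-N6 forms. C4-C5 breaks. N6-Cl9 breaks. C5-N6 rises to a double bond. The four-membered ring, the benzene ring and the trifluoromethyl group stand alike on both sides.

The drawing gives the two ends. The path between them needs the calculation, and two conventions come with it. Here the level is B3LYP-D3(BJ)/ma-def2-SVP (with p functions on hydrogen) in a conductor-like polarizable continuum model of water, energies are told in electronic energy and a barrier is measured from the minimum at the reactant end of the path, save where something else is named; the geometries were optimised in that medium too. Bond orders are Wiberg bond orders in the IAO basis.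

Keep your eye on C4, N6 and Cl9 as we move along the path: 24% of the way along the stretch of the path in which the bonds change, the electronic energy at B3LYP-D3(BJ)/ma-def2-SVP (with p functions on hydrogen) in a conductor-like polarizable continuum model of water lies 12.2 kcal/mol above the minimum at the reactant end of the path; C4-N6 measures 2.25 Å (bond order 0.14), C4-C5 measures 1.71 Å (0.65), N6-Cl9 measures 2.29 Å (0.51).

Where does the transition state lie? The transition state is reached at 31% of the stretch of the path in which the bonds change. How high does it stand? The climb to it comes out as a barrier of 13.3 kcal/mol at B3LYP-D3(BJ)/ma-def2-SVP (with p functions on hydrogen) in a conductor-like polarizable continuum model of water, in electronic energy, above the minimum at the reactant end of the path. Beside that stands a barrier of 21.7 kcal/mol at ωB97M-V/def2-TZVP//B3LYP-D3(BJ)/ma-def2-SVP (with p functions on hydrogen) in a conductor-like polarizable continuum model of water, in electronic energy, above the minimum at the reactant end of the path. How far have the three bonds moved at that place? At the transition state the three forming and breaking bonds stand, on average, at 41% of their change in bond order; under 40% counts as early and over 60% as late, so it is central; the per cent of the stretch measures something else, the place on the way.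

Do the bonds change together or one after the other? Along the path C4-N6 lags behind N6-Cl9, and along the path C4-C5 changes before C4-N6. The path has a single stage.

Back to C4-N6, C4-C5 and N6-Cl9 at another point on the way: 76% of the way along the stretch of the path in which the bonds change, the electronic energy at B3LYP-D3(BJ)/ma-def2-SVP (with p functions on hydrogen) in a conductor-like polarizable continuum model of water lies 18.2 kcal/mol below the minimum at the reactant end of the path; C4-N6 measures 1.70 Å (bond order 0.71), C4-C5 measures 2.13 Å (0.09), N6-Cl9 measures 2.95 Å (0.01). From the point at 76% of that stretch the energy has 27.6 kcal/mol yet to fall to the minimum at the product end of the path. The step has a -45.8 kcal/mol reaction energy at B3LYP-D3(BJ)/ma-def2-SVP (with p functions on hydrogen) in a conductor-like polarizable continuum model of water, in electronic energy, between the minima at the two ends of the path. On the same geometries the more reliable ωB97M-V/def2-TZVP gives this step a reaction energy of -38.5 kcal/mol.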